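`COc1ccc([C@@H:2]([CH:7]=[CH2:9])[O:5][C:4](C(F)(F)F)=[NH:1])cc1`

A: The bonds to make and break are N1-C9 and O5-C2, in `COc1ccc([C@@H:2]([CH:7]=[CH2:9])[O:5][C:4](C(F)(F)F)=[NH:1])cc1>>COc1ccc(/[CH:2]=[CH:7]\[CH2:9][NH:1][C:4](C(F)(F)F)=[O:5])cc1`: N1-C9 forms and O5-C2 breaks.

B: What class of step is that, read from the drawing?

A: The step drawn here, read from left to right, is a [3,3]-sigmatropic rearrangement of an allylic imidate to an amide (the Overman type).

B: What else changes between the two drawings?

A: C4-O5 rises to a double bond and N1-C4 drops to a single bond. On the other side of the molecule, C2-C7 rises to a double bond and C7-C9 drops to a single bond. The trifluoromethyl group stays on C4, and the methoxy-bearing benzene ring stays on C2. The product is drawn with that ring and C9 on the same side of C2-C7.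

B: Where do the structures for the energies come from?

A: The saddle point and the minima on both sides were optimised at B3LYP-D3(BJ)/def2-SVP. At the saddle point the reacting atoms form a ring of six atoms, in a chair. Every other level is a single point on those structures.

B: Then three things are open. How high is the barrier, what does each other level do to it, and what becomes of the reaction energy?

A: Fix the convention now. The setting, unless another is named: electronic energy, B3LYP-D3(BJ)/def2-SVP, the gas phase, with a barrier measured from the reactant at its lowest located minimum.

B: What does going to B3LYP/6-31G(d) do to the barrier?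

A: With B3LYP-D3(BJ)/def2-SVP as the reference, B3LYP/6-31G(d)//B3LYP-D3(BJ)/def2-SVP gives a barrier, counted from the reactant at its lowest located minimum, that is 2.8 kcal/mol higher, in electronic energy in the gas phase.

B: And B3LYP-D3(BJ)/6-31G(d), on the same basis set?

A: With B3LYP-D3(BJ)/def2-SVP as the reference, B3LYP-D3(BJ)/6-31G(d)//B3LYP-D3(BJ)/def2-SVP gives a barrier, counted from the reactant at its lowest located minimum, that is 1.8 kcal/mol lower, in electronic energy in the gas phase.

B: Now another functional, M06-2X/6-311+G(d,p).

A: With B3LYP-D3(BJ)/def2-SVP as the reference, M06-2X/6-311+G(d,p)//B3LYP-D3(BJ)/def2-SVP gives a barrier, counted from the reactant at its lowest located minimum, that is 7.3 kcal/mol higher, in electronic energy in the gas phase.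

B: That functional again, as M06-2X/6-31G(d)?

A: With B3LYP-D3(BJ)/def2-SVP as the reference, M06-2X/6-31G(d)//B3LYP-D3(BJ)/def2-SVP gives a barrier, counted from the reactant at its lowest located minimum, that is 8.9 kcal/mol higher, in electronic energy in the gas phase.

B: And the remaining one, ωB97M-V/def2-TZVP?

A: With B3LYP-D3(BJ)/def2-SVP as the reference, ωB97M-V/def2-TZVP//B3LYP-D3(BJ)/def2-SVP gives a barrier, counted from the reactant at its lowest located minimum, that is 6.9 kcal/mol higher, in electronic energy in the gas phase.

B: What are the barriers themselves, level by level?

A: One set of structures, the saddle point and the minima on both sides as optimised at B3LYP-D3(BJ)/def2-SVP, gives a barrier in electronic energy above the reactant at its lowest located minimum in the gas phase of 27.7 kcal/mol at B3LYP-D3(BJ)/def2-SVP, 30.5 kcal/mol at B3LYP/6-31G(d), 25.9 kcal/mol at B3LYP-D3(BJ)/6-31G(d), 35.0 kcal/mol at M06-2X/6-311+G(d,p), 36.6 kcal/mol at M06-2X/6-31G(d) and 34.6 kcal/mol at ωB97M-V/def2-TZVP.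

B: Now the product end of the path. What does the reaction energy come to at each level, starting from the level of the geometry?

A: The step has a -21.9 kcal/mol reaction energy in electronic energy between the reactant and the product, each at its lowest located minimum at B3LYP-D3(BJ)/def2-SVP in the gas phase. Next stands a -17.1 kcal/mol reaction energy in electronic energy between the reactant and the product, each at its lowest located minimum at B3LYP/6-31G(d)//B3LYP-D3(BJ)/def2-SVP in the gas phase. Then comes a -20.8 kcal/mol reaction energy in electronic energy between the reactant and the product, each at its lowest located minimum at B3LYP-D3(BJ)/6-31G(d)//B3LYP-D3(BJ)/def2-SVP in the gas phase.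

B: And the remaining three levels, in the same order as the barriers?

A: The step has a -18.8 kcal/mol reaction energy in electronic energy between the reactant and the product, each at its lowest located minimum at M06-2X/6-311+G(d,p)//B3LYP-D3(BJ)/def2-SVP in the gas phase. Next stands a -18.3 kcal/mol reaction energy in electronic energy between the reactant and the product, each at its lowest located minimum at M06-2X/6-31G(d)//B3LYP-D3(BJ)/def2-SVP in the gas phase. Last comes a -17.9 kcal/mol reaction energy in electronic energy between the reactant and the product, each at its lowest located minimum at ωB97M-V/def2-TZVP//B3LYP-D3(BJ)/def2-SVP in the gas phase.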